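`[CH:4]#[N+:3][NH-:5].C1CC[C:9](C2OCCO2)=[CH:7]C1`

The bonds of this step change in a ring of five atoms: N3, C4, C9, C7 and N5. The step joins two molecules into one: `[CH:4]#[N+:3][NH-:5].C1CC[C:9](C2OCCO2)=[CH:7]C1>>C1CC[C@@:9]2(C3OCCO3)[CH:4]=[N:3][NH:5][C@H:7]2C1`. As drawn, from left to right, this step is a 1,3-dipolar cycloaddition of a nitrile imine to an alkene. Partner A is `[CH:4]#[N+:3][NH-:5]`, which bears N3, C4 and N5, and partner B is `[CH:7]1=[C:9](C2OCCO2)CCCC1`, which bears C7 and C9.

Around the ring, C4 and N5 each carry one hydrogen, N3 bears the formal positive charge and N5 the formal negative one. Partner B holds a six-membered carbon ring, and its substituent is a second ring of five atoms, two of them oxygen. That substituent stands on C9, and C7 carries one hydrogen. Two bonds form, C4-C9 and N5-C7. C9-C7 drops to a single bond, and C4-N3, drawn triple on the left, is drawn double on the right. The new ring shares C9-C7 with the carbon ring of partner B.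

Several questions are open. Do the bonds change in a single passage along the path, or in separate stages? How long are the new bonds at the transition state, and how far have they come there? Which partner gives electrons? How high is the barrier, and where does the step end?

On the first question, along the path the bonds change in one stage. The saddle point, with a single imaginary frequency of 397i cm-1, has 2.26 Å for C4-C9 and 2.42 Å for N5-C7 at the transition state. The finished ring has C4-C9 measuring 1.52 Å at the product end of the path and N5-C7 measuring 1.49 Å.

For the discussion of progress, by bond order is meant the Wiberg bond order in the IAO basis, by charge the IAO charge, at B3LYP-D3(BJ)/def2-SVP. How far have the two new bonds come? The bond order of C4-C9 at the transition state, 0.27, and that of N5-C7, 0.24, are about the same. The calculation finds a synchronicity of 0.93 at the transition state. The two forming bonds have made 26% of their change in bond order on average at the transition state, and the transition state is early. The other three ring bonds show C4-N3 with a bond order of 2.11 at the transition state, C9-C7 with a bond order of 1.59 and N3-N5 with a bond order of 1.47.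

For the energies, unless the sentence names something else, read every energy as free energy (harmonic, 1 M) at M06-2X/def2-TZVP on geometries from B3LYP-D3(BJ)/def2-SVP in the gas phase and every barrier as measured from the separated molecules. Turning to the direction of electron flow, the frontier orbitals offer one measure: the gap from the HOMO of partner B to the LUMO of partner A at B3LYP-D3(BJ)/def2-SVP, 5.8 eV, is smaller than the gap from the HOMO of partner A to the LUMO of partner B at B3LYP-D3(BJ)/def2-SVP, 7.0 eV. The saddle point itself carries a net charge of 0.01 e on partner A at the transition state and a net charge of -0.01 e on partner B at the transition state.

The climb to this structure comes out as a 23.4 kcal/mol barrier in free energy (harmonic, 1 M) above the separated molecules at M06-2X/def2-TZVP//B3LYP-D3(BJ)/def2-SVP in the gas phase. The step ends with a -46.8 kcal/mol reaction energy in free energy (harmonic, 1 M) between the separate, relaxed molecules of the two sides at M06-2X/def2-TZVP//B3LYP-D3(BJ)/def2-SVP in the gas phase.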